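`C[N+:3]([CH-:5][C:6](Cl)=[CH2:8])=[CH2:4]>>C[N:3]1[CH:5]=[C:6](Cl)[CH2:8][CH2:4]1`

`C[N+:3]([CH-:5][C:6](F)=[CH2:8])=[CH2:4]>>C[N:3]1[CH:5]=[C:6](F)[CH2:8][CH2:4]1`

As drawn, from left to right, either reaction is a 1,5-electrocyclisation of a C-vinyl azomethine ylide.

The chloro member and the fluoro member share one framework: an open chain of five atoms, C4, N3, C5, C6 and C8, with a double bond at each end of the N3-C5-C6 stretch. N3 carries a methyl group and the formal positive charge, C5 carries a hydrogen and the formal negative charge, and C4 and C8 are methylene ends. In both, the bond C4-C8 forms between these ends, and no bond breaks. N3-C4 drops to a single bond, C6-C8 drops to a single bond, and C5-C6 rises to a double bond. The one group changed is the halogen on C6: chlorine in the chloro member, fluorine in the fluoro member. C6 is bonded directly to C8, one of the two atoms joined by the new bond. Each product is a neutral five-membered ring holding one nitrogen, with the methyl group on that nitrogen and the halogen on a carbon of the ring double bond.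

Gaps of 1.0 kcal/mol or less are left uncalled; either member's barrier starts from the reactant at its lowest located minimum; electronic energy and the gas phase apply to every barrier here; one set of geometries, from B3LYP-D3(BJ)/def2-SVP, serves both levels. At B3LYP-D3(BJ)/def2-SVP one finds a barrier of 10.6 kcal/mol for the chloro member and of 12.8 kcal/mol for the fluoro member: the two lie 2.2 kcal/mol apart, and the chloro member has the lower barrier. The chloro member comes to a barrier of 11.4 kcal/mol at B3LYP-D3(BJ)/def2-TZVP, the fluoro member to one of 13.8 kcal/mol; the gap is 2.4 kcal/mol, and the lower barrier is the chloro member's. Set against B3LYP-D3(BJ)/def2-SVP, B3LYP-D3(BJ)/def2-TZVP moves the chloro member's barrier by +0.8 kcal/mol and the fluoro member's by +1.0 kcal/mol; taken as the fluoro member's barrier less the chloro member's, the gap is +2.2 kcal/mol at B3LYP-D3(BJ)/def2-SVP and +2.4 kcal/mol at B3LYP-D3(BJ)/def2-TZVP, a move of 0.2 kcal/mol. Across 123 counted pairs of 79 reactions in this class, by size, the median move is 0.7 kcal/mol for a barrier and 0.2 kcal/mol for a gap, and eight gaps of ten move by 0.4 kcal/mol or less; 61 of the pairs have a gap that is called at B3LYP-D3(BJ)/def2-SVP: at B3LYP-D3(BJ)/def2-TZVP the order is kept in 55 of these, turned round in none and too close to call in 6; this pair is among those counted. When a further pair of the class is taken up, the gap at B3LYP-D3(BJ)/def2-TZVP is estimated as the gap at B3LYP-D3(BJ)/def2-SVP, plus or minus 0.4 kcal/mol in eight cases of ten; a single barrier is another matter: its median move, 0.7 kcal/mol, is at least twice the gap's, 0.2 kcal/mol; these numbers leave aside how near either level comes to the truth. The gap of this pair moves by 0.2 kcal/mol, which lies within the 0.4 kcal/mol that covers eight cases of ten; the order of the two holds, with the chloro member the lower at B3LYP-D3(BJ)/def2-SVP as at B3LYP-D3(BJ)/def2-TZVP.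

How often such an estimate holds was counted on some computed cases of the class; for further cases it may hold less often.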